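Frontier orbitals come first, and for that I need the two molecules named. Partner A is `C[N-:4][N+:6]#[C:5]C(F)(F)F`, which bears N4, C5 and N6, and partner B is `[O:1]=[C:2](c1ncco1)C1CC1`, which bears O1 and C2. I write down the HOMO of partner A at -7.0 eV at B3LYP-D3(BJ)/def2-SVP and the LUMO of partner A at -1.4 eV at B3LYP-D3(BJ)/def2-SVP. Beside them go the HOMO of partner B at -7.2 eV at B3LYP-D3(BJ)/def2-SVP and the LUMO of partner B at -2.0 eV at B3LYP-D3(BJ)/def2-SVP. Which pairing of orbitals has the narrower gap? The gap from the HOMO of partner A to the LUMO of partner B at B3LYP-D3(BJ)/def2-SVP, 5.1 eV, is smaller than the gap from the HOMO of partner B to the LUMO of partner A at B3LYP-D3(BJ)/def2-SVP, 5.8 eV. I keep that and turn to the drawing.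

The step as drawn is `C[N-:4][N+:6]#[C:5]C(F)(F)F.c1coc([C:2](C2CC2)=[O:1])n1>>C[N:4]1[N:6]=[C:5](C(F)(F)F)[O:1][C@:2]1(c1ncco1)C1CC1`. The step drawn here, read from left to right, is a 1,3-dipolar cycloaddition of a nitrile imine to a carbonyl group.

Now I read the atoms. Two bonds form, C5-O1 and N4-C2. C5 carries the trifluoromethyl group. N4 carries the methyl group. C2 is the carbonyl carbon, and it bears the cyclopropyl group and the oxazole ring. N6 stands between N4 and C5. The new ring holds N4, N6, C5, O1 and C2, five atoms. The triple bond C5-N6 ends as a double bond. O1-C2 drops to a single bond.

So I have my questions. How long are the new bonds at the saddle point? How far has each come? Which way does charge move? What does each partner pay for its shape? How high is the barrier, and where does the step end?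

Lengths next. The optimised structure has lengths of 1.93 Å for C5-O1 and 2.35 Å for N4-C2 at the transition state. I set beside them C5-O1 at 1.36 Å at the product end of the path and N4-C2 at 1.49 Å.

Bond orders give me progress. Bond orders are Wiberg bond orders in the IAO basis and charges are IAO charges, at B3LYP-D3(BJ)/def2-SVP. The bond order of N4-C2 at the transition state, 0.20, is smaller than that of C5-O1, 0.33. C5-O1 has made 33% of its change in bond order at the transition state, and N4-C2 has made 21% of its change in bond order. The two forming bonds have made 27% of their change in bond order on average. The old bonds stand at a bond order of 1.91 for C5-N6, a bond order of 1.50 for O1-C2 and a bond order of 1.50 for N4-N6. I also note a synchronicity of 0.79 at the transition state.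

Where does that put the saddle point? The saddle point is early. And the path as a whole? Along the path the bonds change in one stage.

Charge now. Partner A has given up 0.03 e of charge at the transition state, and partner B has taken up 0.03 e of charge at the transition state.

On to the cost, and energies need their convention. Unless something else is named, an energy here is a free energy (harmonic, 1 atm) at ωB97M-V/def2-TZVP on geometries from B3LYP-D3(BJ)/def2-SVP in the gas phase and a barrier is counted from the complex of the two partners. Which partner pays for the bending? The electronic distortion energy of partner B at B3LYP-D3(BJ)/def2-SVP in the gas phase, 3.6 kcal/mol, is smaller than that of partner A, 18.3 kcal/mol. Against that stands an electronic interaction energy of -18.1 kcal/mol between the two distorted partners at the transition state at B3LYP-D3(BJ)/def2-SVP in the gas phase. I check the balance: the 18.3 kcal/mol of electronic energy to distort partner A, the 3.6 kcal/mol of electronic energy to distort partner B and the electronic interaction energy of -18.1 kcal/mol between them add up to the barrier of 3.8 kcal/mol in electronic energy above the separated molecules at B3LYP-D3(BJ)/def2-SVP in the gas phase.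

Now the height of the step. The calculation gives a barrier of 15.0 kcal/mol above the complex of the two partners, in free energy (harmonic, 1 atm) at ωB97M-V/def2-TZVP//B3LYP-D3(BJ)/def2-SVP in the gas phase.

Where does the step end? It closes with a reaction energy of -41.0 kcal/mol between the minima at the two ends of the path, in free energy (harmonic, 1 atm) at ωB97M-V/def2-TZVP//B3LYP-D3(BJ)/def2-SVP in the gas phase.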